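Student: When methanol hands two hydrogens to an aminoacetylene, how do the bonds change along the path, and how high is the climb?

Start with what the drawings show. The hydrogen source is `[OH:9][CH3:6]`. Its oxygen O9 carries the hydroxyl hydrogen H9, and the neighbouring carbon C6 carries H6. The other molecule is `N[C:7]#[CH:4]`. Its triple bond joins C7 and C4. An amino group sits on C7, while C4 is the terminal carbon and bears only a hydrogen. The products are `[CH2:6]=[O:9]` and `[CH2:4]=[CH:7]N`. Reading one side against the other gives the list of changes. O9-H9 breaks and C6-H6 breaks. H9-C4 forms and H6-C7 forms. C6-O9 rises to a double bond, and C7-C4 drops to a double bond. The atoms O9, H9, C4, C7, H6 and C6 close a ring of six at the transition state.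

A forecaster who saw only these structures worked out what to expect. The forecaster reasoned that the lone pair of the amino group would push electron density toward C4 and would leave C7 able to carry positive charge. It reasoned that H9 would act as the acidic hydrogen, and that H6 would become hydride-like only once the oxygen had begun to give up H9. The forecaster therefore expected O9-H9 to change before C6-H6, with the path expected to run in two stages through one saddle point. The forecaster judged the reaction to be exothermic, which should keep the saddle point from lying late. It thought the hydride transfer would be hard, so it expected a central transition state. The forecaster held that double hydrogen transfers of this sort would be costly, and that the amino group would ease the cost without removing it.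

Now walk the path. Two conventions come beforehand: energies are given in electronic energy at B3LYP-D3(BJ)/def2-SVP in the gas phase, unless something else is named, and a barrier is counted from the complex of the two partners. Also, by bond order is meant the Wiberg bond order in the IAO basis.

Look at the four bonds to the two moving hydrogens on the reactant side: at 26% of the stretch of the path in which the bonds change the electronic energy at B3LYP-D3(BJ)/def2-SVP in the gas phase is 21.7 kcal/mol above the complex of the two partners, with H6-C7 at 1.85 Å (bond order 0.07), H9-C4 at 1.64 Å (0.15), C6-H6 at 1.12 Å (0.89), O9-H9 at 0.99 Å (0.72).

At the top of the path the calculation gives a barrier of 34.1 kcal/mol in electronic energy above the complex of the two partners at B3LYP-D3(BJ)/def2-SVP in the gas phase. Beside it stands a barrier of 42.3 kcal/mol in electronic energy above the complex of the two partners at ωB97M-V/def2-TZVP//B3LYP-D3(BJ)/def2-SVP in the gas phase. On the height, the blind forecast of 40.0 kcal/mol for the barrier in electronic energy above the complex of the two partners at B3LYP-D3(BJ)/def2-SVP in the gas phase came out 5.9 kcal/mol too high.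

Where on the path does that top lie? In the calculation, the transition state comes at 48% of the stretch of the path in which the bonds change. On the position, the blind forecast that the transition state would be central holds: judged by how far the bond changes have come, the transition state is central.

What about the sequence of the two breaking bonds? For the hydroxyl hydrogen, O9-H9 is half changed at 47% of the stretch of the path in which the bonds change. For the hydrogen on carbon, C6-H6 is half changed at 56% of that stretch. On the sequence, the blind forecast that O9-H9 would change before C6-H6 along the path has the numbers leaning in its favour: they put O9-H9 ahead, though not by enough on every measure for a firm call. On the shape of the path, the forecast that the path would run in two stages does not hold: along the path the bonds change in one stage.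

Finally, look at the same four bonds at the product end, where H9 and H6 belong to the enamine: at 98% of the stretch of the path in which the bonds change the electronic energy at B3LYP-D3(BJ)/def2-SVP in the gas phase is -3.8 kcal/mol above the complex of the two partners, with H6-C7 at 1.11 Å (bond order 0.86), H9-C4 at 1.09 Å (0.91), C6-H6 at 1.75 Å (0.08), O9-H9 at 1.91 Å (0.03).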